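`COC(=O)C[N+:3](=[CH2:2])[O-:5].CO[CH:9]=[CH2:1]>>COC(=O)C[N:3]1[CH2:2][C@@H:9](OC)[CH2:1][O:5]1`

`COC(=O)C[N+:3](=[CH2:2])[O-:5].C[Se][CH:9]=[CH2:1]>>COC(=O)C[N:3]1[CH2:2][C@H:9]([Se]C)[CH2:1][O:5]1`

The two reactions drawn here belong to one class: read from left to right, each is a 1,3-dipolar cycloaddition of a nitrone to an alkene.

Both reactions start from the same nitrone, and the same five atoms end up in the new ring each time. In that nitrone, C2 is a methylene carbon double-bonded to N3; N3 bears a formal positive charge, O5 a formal negative charge, and a methyl ester hangs from N3 through one methylene link. The partner in the methoxy member and in the methylseleno member alike is a vinyl compound, with a terminal methylene carbon C1 double-bonded to C9. In both, two new bonds form: C2-C9 and O5-C1. C2-N3 drops to a single bond, C9-C1 drops to a single bond, and no bond breaks outright. The one change sits on C9: the methoxy member has a methoxy group there, joined through oxygen, and the methylseleno member has a methylseleno group, joined through selenium. That group stands directly on an atom that gains a bond. Each product is a neutral, saturated five-membered ring running N3, C2, C9, C1, O5 and back to N3. The ester arm stays on N3, and the methoxy or methylseleno group stays on C9.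

Either member's barrier starts from the separated molecules; at 1.0 kcal/mol or less a gap counts as too close to call; all barriers here are electronic energies in the gas phase; the energies at both levels rest on the geometries optimised at B3LYP-D3(BJ)/def2-SVP. Each member's transition state is the exo one; the endo paths are not compared here.

At B3LYP-D3(BJ)/def2-SVP the calculation gives 12.1 kcal/mol for the methoxy member and 7.7 kcal/mol for the methylseleno member; the gap is 4.4 kcal/mol, and the lower barrier is the methylseleno member's.

At B3LYP-D3(BJ)/def2-TZVP, the methoxy member has a barrier of 17.4 kcal/mol and the methylseleno member one of 13.1 kcal/mol; the methylseleno member's is the lower by 4.3 kcal/mol.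

Set against B3LYP-D3(BJ)/def2-SVP, B3LYP-D3(BJ)/def2-TZVP moves the methoxy member's barrier by +5.3 kcal/mol and the methylseleno member's by +5.4 kcal/mol; with its sign, as the methylseleno member's barrier less the methoxy member's, the gap reads -4.4 kcal/mol and then -4.3 kcal/mol: a move of 0.1 kcal/mol.

Taking the counted pairs of the class together, 436 pairs of 554 reactions, a single barrier moves by a median of 5.5 kcal/mol, the gap of a pair by a median of 0.5 kcal/mol, signs left aside; eight of ten gaps stay within 1.0 kcal/mol; the order that is called at B3LYP-D3(BJ)/def2-SVP, in 321 pairs, stands at B3LYP-D3(BJ)/def2-TZVP in 289, is turned round in 2 and is too close to call in 30; this pair is one of those counted.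

Turning to a further pair of the class, what the gap is at B3LYP-D3(BJ)/def2-SVP serves as the estimate at B3LYP-D3(BJ)/def2-TZVP, and eight of ten stay within 1.0 kcal/mol of that; a single barrier is another matter: its median move, 5.5 kcal/mol, is at least twice the gap's, 0.5 kcal/mol; none of these numbers says how accurate either level is.

For this pair the gap's move is 0.1 kcal/mol: within the 1.0 kcal/mol that covers eight cases of ten; and the order stands: the lower barrier is the methylseleno member's at B3LYP-D3(BJ)/def2-SVP and at B3LYP-D3(BJ)/def2-TZVP.

How often such an estimate holds was counted on some computed cases of the class; for further cases it may hold less often.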